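Exam question: for the step `N#CC[C:8]#[N+:7][S-:3].C[C:2]1=[CH:1]CCC1=O>>C[C@:2]12C(=O)CC[C@H:1]1[C:8](CC#N)=[N:7][S:3]2`, how high is the barrier, and by how much does that number differ from one level of theory to another?

Two bonds have to be made, C8-C1 and S3-C2, and none is broken outright: C1-C2 drops to a single bond and C8-N7 drops to a double bond. The step drawn here, read from left to right, is a 1,3-dipolar cycloaddition of a nitrile sulfide to an alkene. In the first reactant, C8 carries a methylene group with a cyano group on it, N7 bears a formal positive charge and S3 a formal negative charge. In the second reactant, C2 carries the methyl group and is bonded to the carbonyl carbon, while C1 carries one hydrogen. The product has lost both formal charges. It holds a new five-membered ring of C8, N7, S3, C2 and C1, and this ring shares C1-C2 with the original five-membered ring.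

The structures were optimised at B3LYP-D3(BJ)/def2-SVP: the saddle point and the minima on both sides. Every other level here is a single point on those structures. Three questions are open. How high is the saddle point at the level of the optimisation? What does each further level give for the barrier and the reaction energy? And what changes when the count starts from the complex of the two partners?

Unless something else is named, an energy here is an electronic energy at B3LYP-D3(BJ)/def2-SVP in the gas phase, and a barrier is counted from the separated molecules. For the height of the saddle point, the calculation finds a 1.6 kcal/mol barrier in electronic energy above the separated molecules at B3LYP-D3(BJ)/def2-SVP in the gas phase. The two sides of the step are separated by a reaction energy of -45.8 kcal/mol in electronic energy between the separate, relaxed molecules of the two sides at B3LYP-D3(BJ)/def2-SVP in the gas phase.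

What does B3LYP/6-31G(d) give as a single point? The saddle point comes out with a 13.3 kcal/mol barrier in electronic energy above the separated molecules at B3LYP/6-31G(d)//B3LYP-D3(BJ)/def2-SVP in the gas phase. For the whole step, the answer is a reaction energy of -34.7 kcal/mol in electronic energy between the separate, relaxed molecules of the two sides at B3LYP/6-31G(d)//B3LYP-D3(BJ)/def2-SVP in the gas phase. Set against B3LYP-D3(BJ)/def2-SVP, B3LYP/6-31G(d)//B3LYP-D3(BJ)/def2-SVP raises the barrier, counted from the separated molecules, by 11.7 kcal/mol, both in electronic energy in the gas phase.

The next single point uses ωB97X-D/6-311+G(d,p). Here the saddle point comes out with a 7.7 kcal/mol barrier in electronic energy above the separated molecules at ωB97X-D/6-311+G(d,p)//B3LYP-D3(BJ)/def2-SVP in the gas phase. The whole step comes to a reaction energy of -50.3 kcal/mol in electronic energy between the separate, relaxed molecules of the two sides at ωB97X-D/6-311+G(d,p)//B3LYP-D3(BJ)/def2-SVP in the gas phase. Set against B3LYP-D3(BJ)/def2-SVP, ωB97X-D/6-311+G(d,p)//B3LYP-D3(BJ)/def2-SVP raises the barrier, counted from the separated molecules, by 6.2 kcal/mol, both in electronic energy in the gas phase.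

That leaves the last question. The step has an 8.9 kcal/mol barrier in electronic energy above the complex of the two partners at B3LYP-D3(BJ)/def2-SVP in the gas phase. Counted from the complex of the two partners the barrier in electronic energy at B3LYP-D3(BJ)/def2-SVP in the gas phase is 7.3 kcal/mol higher than counted from the separated molecules. The depth of the complex is no sharp number here: in a double-zeta basis close partners borrow each other's basis functions, and that lowers both the complex and the transition state by a few kcal/mol against the separated molecules.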